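`C=CC[N+:2](=[CH2:4])[O-:8].C[C:9](C=O)=[CH2:3]`

Two bonds have to be made here, C4-C9 and O8-C3, and no bond has to be broken outright. That much can be read from the drawn reaction, `C=CC[N+:2](=[CH2:4])[O-:8].C[C:9](C=O)=[CH2:3]>>C=CC[N:2]1[CH2:4][C@:9](C)(C=O)[CH2:3][O:8]1`. Everything else has to be asked for.

Take the partners one at a time. In `C=CC[N+:2](=[CH2:4])[O-:8]` the nitrogen N2 carries a formal positive charge, an allyl group, a double bond to the methylene carbon C4 and a single bond to the negatively charged oxygen O8. In `C[C:9](C=O)=[CH2:3]` the carbon C9 bears a methyl group and an aldehyde group and is doubly bonded to the methylene carbon C3. In the product `C=CC[N:2]1[CH2:4][C@:9](C)(C=O)[CH2:3][O:8]1` the atoms N2, C4, C9, C3 and O8 make up a ring of five members. C4-N2 drops to a single bond. C9-C3 drops to a single bond. The formal charges on N2 and O8 are gone in the product, and C9 is now a stereocentre holding four different groups. The reacting atoms form a ring of five atoms at the transition state, and the arrangement studied is the endo one, with the aldehyde partner s-cis.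

What is still open? How do the two new contacts stand at the reactant end of the path, and how at the product end? Where on the path does the transition state lie? Do the bonds change in a single sweep or in separate phases? And how high is the climb?

Before any answer can be weighed, two conventions have to be fixed. On the measure of bonding, by bond order is meant the Wiberg bond order in the IAO basis. On the energies, barriers are counted from the complex of the two partners; unless something else is named they are given in electronic energy, in the gas phase, at B3LYP-D3(BJ)/def2-SVP.

Now the reactant end, where the things to look at are the two gaps that must close, carbon to carbon and oxygen to carbon. In the calculation, 3% into the stretch of the path in which the bonds change, the electronic energy at B3LYP-D3(BJ)/def2-SVP in the gas phase stands at 1.9 kcal/mol above the complex of the two partners; C4-C9 is 2.81 Å long (bond order 0.05), O8-C3 is 2.39 Å long (0.12).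

The next thing a sceptic wants located is the top of the path. As computed, the transition state lies at 49% of the stretch of the path in which the bonds change. Is that position meaningful in terms of the bonds themselves? Judged by how far the bond changes have come, the transition state is central. How do the two new bonds compare there? The computed bond orders say that at the transition state, C4-C9 is less advanced than O8-C3. Each bond also has its own midpoint: O8-C3 is half changed at 48% of the stretch of the path in which the bonds change, and C4-C9 is half changed at 66% of that stretch. Whether this means separate phases is a further question, and the answer is that along the path the bonds change in one stage.

How high is the top? The path itself has a barrier of 9.7 kcal/mol in electronic energy above the complex of the two partners at B3LYP-D3(BJ)/def2-SVP in the gas phase. One number from one method invites a check, and a single-point energy on the same geometry yields a barrier of 11.3 kcal/mol in electronic energy above the complex of the two partners at ωB97M-V/def2-TZVP//B3LYP-D3(BJ)/def2-SVP in the gas phase.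

What remains is the product side of the path, and again the two ring-closing contacts are what to inspect, along with the energy. Beyond the top, 77% into the stretch of the path in which the bonds change, the electronic energy at B3LYP-D3(BJ)/def2-SVP in the gas phase stands at 0.6 kcal/mol above the complex of the two partners; C4-C9 is 2.03 Å long (bond order 0.60), O8-C3 is 1.55 Å long (0.84).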